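The forecaster's first thought on seeing the two structures would be to ask which atom holds the pyridine ring on each side. Those two sides are `C/[N:6]=[CH:1]/[O:7][c:8]1ccc(-c2ccccn2)cn1>>C[N:6]([CH:1]=[O:7])[c:8]1ccc(-c2ccccn2)cn1`. The step drawn here, read from left to right, is a Chapman rearrangement.

On the left, C8 of the pyridine ring bears O7, O7 is bonded to C1, and C1 is joined by a double bond to N6, which carries the methyl group. On the right, N6 carries the methyl group, C1 and C8, and C1 is joined by a double bond to O7. The C8-N6 bond forms and the C8-O7 bond breaks, while O7-C1 rises to a double bond and C1-N6 drops to a single bond. C8 is bonded to the ring nitrogen, and a second pyridine ring stands on another carbon of the same ring.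

The forecaster pictured the aryl group passing from oxygen to nitrogen. It reasoned that N6 would use its lone pair to swing toward C8 while C8-O7 stretched. The forecaster argued that the adjacent ring nitrogen would make C8 open to this attack. It reasoned that negative charge built up in the ring could be placed on that nitrogen. The forecaster assumed that the pendant ring would help a little further from its remote position. Against that, the cyclic arrangement of N6, C1, O7 and C8 should cost energy. Partly disrupting the ring at C8 should cost energy as well. The forecaster concluded that the activation by the ring nitrogen would leave the barrier below that of an unactivated aryl group, and it guessed a figure on that balance. The forecaster expected both partial bonds to be long and comparable at the transition state. It expected the forming C8-N6 bond to be a little shorter than the breaking C8-O7 bond, and it guessed a length for each. The forecaster expected the transition state to lie roughly midway, leaning to neither end of the path.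

The calculation now takes over from the structures, beginning with the energies. Energies are given in electronic energy at PBE0-D3(BJ)/def2-SVP//B3LYP-D3(BJ)/def2-SVP in the gas phase and a barrier is counted from the reactant at its lowest located minimum, unless something else is named. The step as a whole comes with a -25.8 kcal/mol reaction energy at PBE0-D3(BJ)/def2-SVP//B3LYP-D3(BJ)/def2-SVP in the gas phase, in electronic energy, between the reactant and the product, each at its lowest located minimum. The climb to the saddle point comes out as a 37.5 kcal/mol barrier at PBE0-D3(BJ)/def2-SVP//B3LYP-D3(BJ)/def2-SVP in the gas phase, in electronic energy, above the reactant at its lowest located minimum. The blind forecast of 32.0 kcal/mol for the barrier in electronic energy above the reactant at its lowest located minimum at PBE0-D3(BJ)/def2-SVP//B3LYP-D3(BJ)/def2-SVP in the gas phase came out 5.5 kcal/mol too low.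

The saddle point itself has a single imaginary frequency of 557i cm-1. On the oxygen side, the path starts with a C8-O7 distance of 1.38 Å at the reactant end of the path and reaches a C8-O7 distance of 1.70 Å at the transition state. The forecast of 1.95 Å for C8-O7 came out 0.25 Å too long. On the nitrogen side, the product end of the path has a C8-N6 distance of 1.41 Å at the product end of the path, and the optimised saddle point has a C8-N6 distance of 1.83 Å at the transition state. The forecast of 1.90 Å for C8-N6 came out 0.07 Å too long, which counts as a hit. The guess that C8-N6 would be shorter than C8-O7 at the transition state does not hold: C8-N6 is the longer of the two.

Next comes the electronic picture of the same structure. By bond order is meant the Wiberg bond order in the IAO basis, by charge the IAO charge, at B3LYP-D3(BJ)/def2-SVP. The reactant end of the path has N6 with a charge of -0.31 e at the reactant end of the path, and the transition state has N6 with a charge of -0.22 e at the transition state. For the oxygen atom, the reactant end of the path has O7 with a charge of -0.32 e at the reactant end of the path, and the transition state has O7 with a charge of -0.38 e at the transition state.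

How far have the bonds come at the saddle point? The two bonds that form and break stand at a C8-N6 bond order of 0.50 and a C8-O7 bond order of 0.56. The two bonds of the central chain show an O7-C1 bond order of 1.30 and a C1-N6 bond order of 1.60. Along the path the bonds change in one stage, and along the path C8-N6 and C8-O7 change together. C8-N6 has made 46% of its change in bond order at the transition state, and C8-O7 has made 43% of its change in bond order. On average the two forming and breaking bonds stand at 44% of their change in bond order. The blind forecast that the transition state would be central holds: the saddle point is central.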